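Start with the bonds in `CC[C@@H]1[C@@H](C(=O)OC)[C@:1]2(C)[N:4]=[N:3][C@H:9]1[N:7]=[N:5]2>>CC[C@@H]1[C@@H](C(=O)OC)[C:1](C)=[N:4][N:3]=[CH:9]1.[N:7]#[N:5]`: C1-N5 and N7-C9 have to break, and no new bond joins two atoms that were apart. What does the drawing ask of the rest? C1 and C9 are the bridgeheads, linked by three two-atom bridges: N4 and N3, then N5 and N7, then the two ring carbons that carry the ester group and the ethyl group. With the bridge of N5 and N7 gone, C1-N4 rises to a double bond, C9-N3 rises to a double bond, and N3-N4 drops to a single bond. N5-N7 ends as the triple bond of the small molecule that leaves. What remains is a six-membered ring holding C1, N4, N3 and C9, with the methyl group still on C1.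

The step drawn here, read from left to right, is a retro-Diels-Alder loss of dinitrogen from the bicyclic adduct of an azine and an alkene.

The saddle point of this step and the minima on both sides were optimised at B3LYP-D3(BJ)/def2-SVP, and each other level you meet today is a single point on those structures. Two questions are open. How high is the barrier at each level? And how far does each number stand from the one at the level of the geometry?

A word on bookkeeping: what follows is electronic energy at B3LYP-D3(BJ)/def2-SVP in the gas phase wherever nothing else is named, with each barrier counted from the reactant at its lowest located minimum.

So how high is it? The calculation finds a 9.4 kcal/mol barrier in electronic energy above the reactant at its lowest located minimum at B3LYP-D3(BJ)/def2-SVP in the gas phase. Keep the basis set and leave out the dispersion term, and you have a 9.2 kcal/mol barrier in electronic energy above the reactant at its lowest located minimum at B3LYP/def2-SVP//B3LYP-D3(BJ)/def2-SVP in the gas phase. Restore the dispersion term and change the basis set, and the computed figure is an 8.2 kcal/mol barrier in electronic energy above the reactant at its lowest located minimum at B3LYP-D3(BJ)/def2-TZVP//B3LYP-D3(BJ)/def2-SVP in the gas phase. With that basis set kept and a different functional in place, you arrive at a 12.7 kcal/mol barrier in electronic energy above the reactant at its lowest located minimum at ωB97X-D/def2-TZVP//B3LYP-D3(BJ)/def2-SVP in the gas phase.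

Now the two ends of the step. What does the reactant give against the separate products? Starting again from the level of the geometry, you have a -32.2 kcal/mol reaction energy in electronic energy between the separate, relaxed molecules of the two sides at B3LYP-D3(BJ)/def2-SVP in the gas phase. Leaving out the dispersion term brings a -38.1 kcal/mol reaction energy in electronic energy between the separate, relaxed molecules of the two sides at B3LYP/def2-SVP//B3LYP-D3(BJ)/def2-SVP in the gas phase. Next in the same order comes a -37.7 kcal/mol reaction energy in electronic energy between the separate, relaxed molecules of the two sides at B3LYP-D3(BJ)/def2-TZVP//B3LYP-D3(BJ)/def2-SVP in the gas phase. The final entry is a -36.0 kcal/mol reaction energy in electronic energy between the separate, relaxed molecules of the two sides at ωB97X-D/def2-TZVP//B3LYP-D3(BJ)/def2-SVP in the gas phase.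

Back to the barrier, then, and to the distances between the levels. Take the dispersion term: at B3LYP-D3(BJ)/def2-SVP, in electronic energy, the D3(BJ) dispersion term moves the barrier, counted from the reactant at its lowest located minimum, by 0.2 kcal/mol, which counts as about the same. Take the change of basis set: going from B3LYP-D3(BJ)/def2-SVP to B3LYP-D3(BJ)/def2-TZVP//B3LYP-D3(BJ)/def2-SVP, in electronic energy in the gas phase, lowers the barrier, counted from the reactant at its lowest located minimum, by 1.3 kcal/mol. And take the remaining level: going from B3LYP-D3(BJ)/def2-SVP to ωB97X-D/def2-TZVP//B3LYP-D3(BJ)/def2-SVP, in electronic energy in the gas phase, raises the barrier, counted from the reactant at its lowest located minimum, by 3.3 kcal/mol.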